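Let us start from what is drawn. Both members carry a hydroxymethyl group on one end of an alkyne, and both do the same thing: `N#C[C:7]#[C:2][CH2:9][OH:4]>>N#C[C:7](=[C:2]=[CH2:9])[OH:4]` for the cyano member and `C1N[C@H]1[C:7]#[C:2][CH2:9][OH:4]>>C1N[C@H]1[C:7](=[C:2]=[CH2:9])[OH:4]` for the aziridin-2-yl member. The hydroxyl oxygen O4 sits on C9 at the start and on C7 at the end. O4-C7 forms, O4-C9 breaks, and the carbon chain from C9 through C2 to C7 goes from a propargyl arrangement to an allene. The reacting atoms close a ring of four atoms at the transition state. The one thing we change is the group on C7, the very carbon that receives the oxygen: a cyano group in `N#CC#CCO`, a three-membered nitrogen ring attached through its carbon in `OCC#C[C@H]1CN1`.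

What would we say with the structures alone? The forecaster reasoned that a cyano group directly on C7 would pull electron density away from the carbon under attack. It reasoned that this should make the new carbon-oxygen bond less costly to form. The forecaster also thought that the cyano group could take up by conjugation negative character building at C7 as the oxygen arrives, but this premise is mistaken: attack at C7 pushes the π electrons toward C2, away from the cyano group. The aziridinyl group was thought to act as a saturated alkyl group that would offer no such help. The forecaster therefore expected the cyano member to have the lower barrier, by a moderate gap.

Before any energy goes on the board, the convention: barriers are counted from the minimum at the reactant end of the path; unless something else is named they are given in electronic energy, in the gas phase, at ωB97M-V/def2-TZVP//B3LYP-D3(BJ)/def2-SVP. On the ordering of the two, the blind forecast that the cyano member would have the lower barrier does not hold: the barrier in electronic energy above the minimum at the reactant end of the path at ωB97M-V/def2-TZVP//B3LYP-D3(BJ)/def2-SVP in the gas phase for the cyano member, 68.4 kcal/mol, is higher than that for the aziridin-2-yl member, 66.7 kcal/mol. As for the size of the difference, the blind forecast of 4.0 kcal/mol for the gap by which the cyano member would lie below the other, both barriers taken in electronic energy above the minimum at the reactant end of the path at ωB97M-V/def2-TZVP//B3LYP-D3(BJ)/def2-SVP in the gas phase, came out 5.7 kcal/mol too large. Going from one member to the other, the barrier in electronic energy above the minimum at the reactant end of the path at ωB97M-V/def2-TZVP//B3LYP-D3(BJ)/def2-SVP in the gas phase of the cyano member lies 1.7 kcal/mol above that of the aziridin-2-yl member.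

Now we look at each saddle point. One definition: by bond order is meant the Wiberg bond order in the IAO basis, by charge the IAO charge, at B3LYP-D3(BJ)/def2-SVP. We begin with what the two share: the two members are about the same in the share of its change in bond order that O4-C7 has made and the charge on C9, all at the transition state. In the calculation the transition state is central in both members. Next we ask about the bond that lets the oxygen go, where the share of its change in bond order that O4-C9 has made at the transition state of the aziridin-2-yl member, 43%, is larger than that at the transition state of the cyano member, 37%. At the substituted carbon itself, the charge on C7 at the transition state of the cyano member, 0.06 e, is more negative than that at the transition state of the aziridin-2-yl member, 0.09 e. Where the step ends, the reaction energy in electronic energy between the minima at the two ends of the path at ωB97M-V/def2-TZVP//B3LYP-D3(BJ)/def2-SVP in the gas phase for the aziridin-2-yl member, -2.7 kcal/mol, is lower than that for the cyano member, -1.5 kcal/mol. That leaves the migrating oxygen. Which charge on O4 goes with which barrier in this pair?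

In this pair the lower barrier in electronic energy above the minimum at the reactant end of the path at ωB97M-V/def2-TZVP//B3LYP-D3(BJ)/def2-SVP in the gas phase goes with the more negative charge on O4 at the transition state.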